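The bonds to be made and broken are read from the reaction as drawn: `[CH:1]#[N+:9][CH2-:8].O=[N+]([O-])/[CH:6]=[CH:5]/C1CC1>>O=[N+]([O-])[C@H:6]1[CH2:8][N:9]=[CH:1][C@@H:5]1C1CC1`. As drawn, from left to right, this step is a 1,3-dipolar cycloaddition of a nitrile ylide to an alkene. The ylide is an open chain of three heavy atoms. Its terminal carbon C1 bears one hydrogen and is joined by a triple bond to N9, which carries a formal positive charge. N9 is joined by a single bond to C8, a methylene end with a formal negative charge. The second molecule is a nitroalkene, drawn as the trans isomer. Its double bond joins C6 and C5, each with one hydrogen. C6 carries the nitro group, bonded through its nitrogen, and C5 carries a cyclopropyl group, a three-membered ring that lies outside the reacting atoms. The nitro group has its own pair of formal charges, on its nitrogen and on one oxygen, and these stay as drawn in the product. Two bonds form between the molecules: C1-C5 joins the terminal carbon of the ylide to the alkene carbon with the cyclopropyl group, and C8-C6 joins the methylene end to the alkene carbon with the nitro group. C5-C6 drops to a single bond. No bond breaks. The product is a five-membered ring of C1, C5, C6, C8 and N9, with a carbon-nitrogen double bond in place of the triple bond of the ylide. The formal charges on N9 and C8 are gone, and C5 and C6 are now stereocentres, each drawn with a defined configuration. The geometries come from B3LYP-D3(BJ)/def2-SVP; the barriers, electronic energies in the gas phase, count from the complex of the two partners. At B3LYP-D3(BJ)/def2-SVP the saddle point lies 1.4 kcal/mol below the separated molecules and above the complex to which they first bind, 8.2 kcal/mol below them: the barriers here count from that complex. One caution: in a basis of this size each partner borrows the other's basis functions once the two are close, which lowers the complex and the transition state by a few kcal/mol against the separated molecules (basis-set superposition). The barrier of this step: 6.8 kcal/mol at B3LYP-D3(BJ)/def2-SVP; 7.6 kcal/mol at ωB97M-V/def2-TZVP; the move, +0.8 kcal/mol. That move has a median of +1.3 kcal/mol in its class (193 steps computed alike) and runs from +0.5 kcal/mol to +1.9 kcal/mol in eight of ten: this step lies inside that span. Add the class's median to a barrier at B3LYP-D3(BJ)/def2-SVP: in eight of ten or more of these steps the sum lay within 0.8 kcal/mol of the barrier at ωB97M-V/def2-TZVP; on a next step of the class allow for as much. On this step itself 6.8 kcal/mol with the median added gives 8.1 kcal/mol, 0.5 kcal/mol from the 7.6 kcal/mol at ωB97M-V/def2-TZVP: within that allowance; with nothing added the two barriers lie 0.8 kcal/mol apart; this step is one of the 193 steps counted.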